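`[Pd:2]([Br:5])(<-[C:4]1N(c2c(C)cccc2C)C=CN1c1c(C)cccc1C)[C@@H:3](C(=O)OC)[CH2:6]c1c(CNc2ccc(N3CCNCC3)cc2)cccc1`

Start at the metal and read outward from Pd2 in this step: `[Pd:2]([Br:5])(<-[C:4]1N(c2c(C)cccc2C)C=CN1c1c(C)cccc1C)[C@@H:3](C(=O)OC)[CH2:6]c1c(CNc2ccc(N3CCNCC3)cc2)cccc1>>[PdH:2]<-1(<-[CH:6](=[CH:3]1C(OC)=O)c1c(CNc2ccc(cc2)N2CCNCC2)cccc1)([Br:5])<-[C:4]1N(C=CN1c1c(C)cccc1C)c1c(C)cccc1C` In the starting complex Pd2 holds a dixylyl imidazolylidene carbene and bromide. The remaining neighbour is C3, an alkyl carbon carrying a methyl ester and bonded to C6, and C6 carries a benzene ring whose ortho arm runs through a methylene and an amine to a second benzene ring ending in a piperazine. The source of energies and geometries is the neural network potential OrbMol v2. An arrow marks a ligand atom that lends electrons to the metal, and neighbouring carbons with arrows are held side-on as one unit. At the start H6 and C6 are held by Pd2 in an agostic contact that is not drawn. The step is the loss of a beta hydrogen from a palladium alkyl to the metal. In the drawing Pd2-H6 forms while C6-H6 breaks; C6 joins Pd2 as part of the bound alkene. On Pd2, C3 lies opposite C4 at the start and the former H6 opposite Br5 at the end, and no rearranged form was examined. At the end the two groups on the bound alkene stand on opposite sides of the double bond.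

The forecaster was given the drawing, the type of step and a note on the start, and no number. It reasoned that the agostic contact had already stretched the carbon-hydrogen bond and filled the vacant site on the metal, so only a short slide of H6 onto Pd2 was needed, with no rotation or ligand loss, and the barrier had to be small. It saw C3 sitting opposite the strongly donating carbene, which weakened the bond from Pd2 to C3 and let it turn easily into an alkene contact, while H6 moved into the site opposite bromide, a weak donor that did not compete with the new hydride. The ester on C3 looked helpful, making the alkyl carbon a poorer donor and the emerging alkene a better acceptor of back-donation, and the aryl on C6 offered conjugation with the forming double bond at the cost of bulk and twist near the metal. The amine arm and the piperazine it judged remote, though a gas-phase contact could shift the energy a little. Losing the agostic contact and a carbon-hydrogen bond seemed only partly repaid by the new metal-hydride bond and the alkene hold, so it settled on a mildly uphill step. It put the saddle near the final form in energy and structure, with the bond from Pd2 to H6 almost at its final length and the bond from C6 to H6 largely broken.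

Now the calculation, beginning with the bond that breaks. C6-H6 is 1.24 Å in the starting form and 1.66 Å at the top of the barrier. The guess for C6-H6 at the saddle, 1.50 Å, lay 0.16 Å too short. Then the bond that forms. Pd2-H6 runs from 1.56 Å at the top of the barrier to 1.53 Å in the final form. For Pd2-H6 at the saddle the guess came to 1.59 Å, 0.03 Å too long. The rest of the metal's surroundings come next. Pd2-C6 goes from 2.27 Å in the starting form to 2.24 Å at the top of the barrier. At the top of the barrier C3-C6 measures 1.41 Å; it is 1.48 Å in the starting form and 1.37 Å in the final form. Pd2-C3 is 2.13 Å at the top of the barrier, against 2.05 Å in the starting form and 2.24 Å in the final form. Pd2-Br5 is 2.44 Å in the starting form, 2.50 Å at the top of the barrier and 2.55 Å in the final form. In the starting form Pd2-C4 is 2.05 Å, at the top of the barrier 2.02 Å, in the final form 1.99 Å. At the top of the barrier the angle C6-H6-Pd2 is 88°, in the final form 68°.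

Energies last. OrbMol v2 was fitted to ωB97M-V/def2-TZVPD; a small network trained at this level on like steps corrected the electronic energies. Zero-point energy is missing from the electronic energies, and a hydrogen moves in this step. Barriers count from the first minimum, as gas-phase electronic energy. The step climbs over a barrier of 1.8 kcal/mol. A single initial conformer underlies the barrier. The forecast of 6.0 kcal/mol for the barrier proved 4.2 kcal/mol too high. The second minimum sits 2.2 kcal/mol below the first. On end minus start the forecaster named 3.0 kcal/mol, which is 5.2 kcal/mol too high. One barrier of the step, forward or back, lies near the method's error.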